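Look at this step with me: `C(=O)(/[CH:4]=[CH:8]/c1ccc(O)c(c1)O)O[C@@H]1[C@@H](CC[C@@H]1O)O.[CH:1]1=[CH:5]C[CH:3]=[CH:7]1.c1c(cc(NC(=S)Nc2cc(cc(c2)C(F)(F)F)C(F)(F)F)cc1C(F)(F)F)C(F)(F)F>>[C@H]1([C@H](O)CC[C@@H]1O)OC([C@@H:4]1[C@@H:3]2C[C@@H:5]([CH:1]=[CH:7]2)[C@H:8]1c1cc(c(cc1)O)O)=O.S=C(Nc1cc(C(F)(F)F)cc(C(F)(F)F)c1)Nc1cc(C(F)(F)F)cc(C(F)(F)F)c1`. The forecaster had the drawings, the bonds that change, the method and what was asked, but no number. What was its first thought? The forecaster thought that both new bonds would form in one step, but to different extents. As drawn, the step is a Diels-Alder reaction of an unsaturated carbonyl compound with a thiourea beside it.

You can read the main points off the drawing. The substrate carries the alkene C4-C8, with the ester group on C4 and the aryl ring on C8. The cyclopentadiene brings C5 and C3 as the two ends of its diene. In the product, C8-C5 and C4-C3 are new bonds, C1-C7 is a double bond, and C4-C8, C5-C1 and C7-C3 have become single bonds. The diaryl thiourea is drawn the same on both sides of the arrow.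

What role should the thiourea play? The forecaster reasoned that it would stay attached to the ester carbonyl oxygen and make the alkene a better electron acceptor.

Which new bond should be shorter at the transition state? The forecaster reasoned that C8 would be the electrophilic end of the alkene because it stands beta to the ester group. It thought that the thiourea contact would add to the positive character of C8. That should favour C8-C5 over C4-C3, with negative charge building toward the ester. The forecaster argued that the electron-rich ring on C8 would moderate this difference without reversing it. It expected C8-C5 to be the shorter of the two with a moderate gap, and it guessed a figure for each length.

How high should the barrier be? The forecaster reasoned that the aryl group on C8 would raise it because conjugation with the alkene would be partly lost. It thought that the hydroxyl groups on that ring would weaken the alkene as an acceptor. The thiourea should take part of that back. The forecaster assumed that counting from bound reactants would remove any benefit from association. It guessed one figure for the barrier.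

What does the calculation say? The source of both energies and geometries is OrbMol v2 (a neural network potential). The potential was trained to match ωB97M-V/def2-TZVPD. Geometries and energies both include a correction from a small network taught on related steps at the potential's target DFT level. Keep this in mind: the zero is the minimum on the reactant side, with gas-phase electronic energy; at the reactant end the molecules form a single complex.

Take the new bond at C8: the calculation gives C8-C5 of length 2.14 Å in the transition structure. The guess of 2.14 Å for C8-C5 is exactly the calculated value. The new bond at C4 comes out as C4-C3 at 2.31 Å in the transition structure. The guess of 2.35 Å for C4-C3 is 0.04 Å longer than the calculated value.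

What do the same two bonds look like on the other side? You find C8-C5 of length 1.57 Å at the path's end and C4-C3 at 1.57 Å at the product end of the path.

How far have the bonds changed at the saddle point? GFN2-xTB gave the Wiberg bond orders. For the two new bonds you read a C8-C5 bond order of 0.35 at the transition state and a C4-C3 bond order of 0.25. The alkene bond carries a C4-C8 bond order of 1.40. The ring of the cyclopentadiene shows a C5-C1 bond order of 1.44, a C1-C7 bond order of 1.39 and a C7-C3 bond order of 1.49.

Now the energy. The step as a whole comes with a -23.0 kcal/mol reaction energy from start to end of the path, with the products still together as one complex. How high is the climb? The calculation arrives at a barrier that comes to 18.3 kcal/mol. The blind guess of 17.0 kcal/mol for the barrier lies 1.3 kcal/mol under the calculated value. A single conformer and arrangement of the partners was followed, and a lower one may exist. A hydrogen bond that is not drawn joins a hydrogen on nitrogen of the diaryl thiourea to a carbonyl oxygen at all three points. The drawing leaves out a hydrogen bond from another hydrogen on nitrogen of the diaryl thiourea to a carbonyl oxygen, present at the transition state and at the end. The carbonyl group on the alkene lies away from the diene (exo), and the other approach is not told here.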